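In the reaction as drawn, `O=C(c1cccc(-[c:3]2[n:2][s:5][c:8](=O)[o:9]2)c1)C(F)(F)F>>O=C(c1cccc([C:3]#[N+:2][S-:5])c1)C(F)(F)F.O=[C:8]=[O:9]`, C3 carries an aryl ring, and that ring bears a trifluoroacetyl group in the meta position. N2 and O9 flank C3 in the heterocycle, S5 is bonded to N2, and C8 stands between S5 and O9 with a carbonyl oxygen of its own. The heterocycle of the reactant is a five-membered ring.

The step drawn here, read from left to right, is a loss of carbon dioxide from a 1,3,4-oxathiazol-2-one to a nitrile sulfide.

Two bonds break, C3-O9 and S5-C8. The atoms C8 and O9 leave with the carbonyl oxygen as `O=C=O`. The remaining fragment, `O=C(c1cccc([C:3]#[N+:2][S-:5])c1)C(F)(F)F`, has a triple bond between C3 and N2, a formal positive charge on N2 and a formal negative charge on S5.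

From these structures the forecaster reasoned that forming carbon dioxide would give a large driving force. The forecaster thought the nitrile sulfide a high-energy dipole with little delocalisation to stabilise it. The forecaster argued that the gain from carbon dioxide should roughly cancel the lost ring bonds and the cost of the dipole. The forecaster concluded that the step should be slightly uphill in electronic energy. The forecaster pictured C3-O9 and S5-C8 breaking in one transition state. The forecaster reasoned that the step should need strong heating, and it inferred the height of the barrier from that.

The first question for the calculation is the height of the climb. As a convention for what comes next, barriers are counted from the reactant at its lowest located minimum; unless something else is named they are given in electronic energy, in the gas phase, at ωB97M-V/def2-TZVP//B3LYP-D3(BJ)/def2-SVP. The saddle point of this step lies at a barrier of 42.9 kcal/mol in electronic energy above the reactant at its lowest located minimum at ωB97M-V/def2-TZVP//B3LYP-D3(BJ)/def2-SVP in the gas phase. The blind forecast of 33.0 kcal/mol for the barrier in electronic energy above the reactant at its lowest located minimum at ωB97M-V/def2-TZVP//B3LYP-D3(BJ)/def2-SVP in the gas phase was 9.9 kcal/mol too low.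

Another starting point is available, the minimum that the path itself reaches on the reactant side. From that minimum the calculation has a barrier of 42.7 kcal/mol in electronic energy above the minimum at the reactant end of the path at ωB97M-V/def2-TZVP//B3LYP-D3(BJ)/def2-SVP in the gas phase.

The number for one and the same saddle point also depends on the method applied to it. The barrier in electronic energy above the reactant at its lowest located minimum in the gas phase, always with the saddle point and the minima on both sides as optimised at B3LYP-D3(BJ)/def2-SVP, comes to 35.1 kcal/mol at B3LYP-D3(BJ)/def2-SVP, 35.7 kcal/mol at B3LYP/6-31G(d), 35.6 kcal/mol at B3LYP-D3(BJ)/6-31G(d), 41.9 kcal/mol at ωB97X-D/def2-SVP and 42.9 kcal/mol at ωB97M-V/def2-TZVP. Each of these levels can then be placed against the level of the geometries. Set against B3LYP-D3(BJ)/def2-SVP, B3LYP/6-31G(d)//B3LYP-D3(BJ)/def2-SVP moves the barrier, counted from the reactant at its lowest located minimum, by 0.6 kcal/mol, which counts as about the same, both in electronic energy in the gas phase, and set against B3LYP-D3(BJ)/def2-SVP, B3LYP-D3(BJ)/6-31G(d)//B3LYP-D3(BJ)/def2-SVP moves the barrier, counted from the reactant at its lowest located minimum, by 0.5 kcal/mol, which counts as about the same, both in electronic energy in the gas phase. The series closes with a third comparison, in which set against B3LYP-D3(BJ)/def2-SVP, ωB97X-D/def2-SVP//B3LYP-D3(BJ)/def2-SVP raises the barrier, counted from the reactant at its lowest located minimum, by 6.8 kcal/mol, both in electronic energy in the gas phase.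

Four continuum solvent settings come last. Going from the gas phase to a conductor-like polarizable continuum model of acetonitrile at B3LYP-D3(BJ)/def2-SVP, in electronic energy, moves the barrier, counted from the reactant at its lowest located minimum, by 0.9 kcal/mol, which counts as about the same, and going from the gas phase to the SMD (solvation model based on density) continuum model of acetonitrile at B3LYP-D3(BJ)/def2-SVP, in electronic energy, lowers the barrier, counted from the reactant at its lowest located minimum, by 1.4 kcal/mol. The remaining two settings concern the other solvent. Going from the gas phase to a conductor-like polarizable continuum model of toluene at B3LYP-D3(BJ)/def2-SVP, in electronic energy, moves the barrier, counted from the reactant at its lowest located minimum, by 0.4 kcal/mol, which counts as about the same, and going from the gas phase to the SMD (solvation model based on density) continuum model of toluene at B3LYP-D3(BJ)/def2-SVP, in electronic energy, moves the barrier, counted from the reactant at its lowest located minimum, by 0.8 kcal/mol, which counts as about the same.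

What remains is where the step leads. The path ends with a reaction energy of 18.1 kcal/mol in electronic energy between the minima at the two ends of the path at ωB97M-V/def2-TZVP//B3LYP-D3(BJ)/def2-SVP in the gas phase. The same two ends carry a reaction energy of 8.8 kcal/mol in electronic energy between the minima at the two ends of the path at B3LYP-D3(BJ)/def2-SVP in the gas phase. The separated molecules carry a reaction energy of 22.9 kcal/mol in electronic energy between the separate, relaxed molecules of the two sides at ωB97M-V/def2-TZVP//B3LYP-D3(BJ)/def2-SVP in the gas phase. The blind forecast of 3.0 kcal/mol for the reaction energy in electronic energy between the separate, relaxed molecules of the two sides at ωB97M-V/def2-TZVP//B3LYP-D3(BJ)/def2-SVP in the gas phase was 19.9 kcal/mol too low.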